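For the step `c12c3c(nc-1c([nH]c(c2)C(=O)OC)CC)ccc([c:8]3)OC[CH:2]=[CH2:6]>>C(c1[nH]c(CC)c2nc3ccc4OC[C@@H:2]([CH2:6])[c:8]4c3c-2c1)(OC)=O`, which bonds change, how long is the forming bond at the transition state, and what is the barrier?

In the reactant, C8 is a benzene-ring carbon drawn with an unpaired electron and no hydrogen. One neighbour of C8 is a ring-fusion carbon, and the other bears the ether oxygen of the allyloxy group. That group carries the alkene, with C2 as its internal carbon and C6 as its terminal methylene. C2-C8 forms, and C6-C2 drops to a single bond. In the product, C6 is a methylene group carrying the unpaired electron. The step is a closure of a five-membered ring by an aryl radical on an allyl group.

The forecaster reasoned that an aryl sigma radical was very reactive. It argued that swapping a carbon-carbon pi bond for a strong sigma bond should release much energy and give an early transition state. The forecaster thought the ring fusion would add a penalty. It assumed a further free-energy cost from the tether rotations frozen on closure. The forecaster expected the forming bond to be long at an early transition state, and it reasoned that the five-membered ring would keep that bond from being very long.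

The optimised transition state has a C2-C8 separation of 2.30 Å at the saddle. The guess of 2.30 Å for C2-C8 is exactly the calculated value. The new bond in the product appears as C2-C8 at 1.51 Å at the path's end. For the alkene carbons, the calculation finds C6-C2 of length 1.32 Å at the path's reactant end, C6-C2 at 1.35 Å at the transition state and C6-C2 at 1.48 Å at the path's end.

Now the energies: gas-phase free energy (low modes treated after Grimme, 1 atm and 298 K) is meant, counted from the reactant-side minimum. The neural network potential OrbMol v2 provided both energies and geometries. The calculation shows a 3.6 kcal/mol barrier. The blind guess of 6.0 kcal/mol for the barrier lies 2.4 kcal/mol over the calculated value. For the overall step, the two sides differ by a reaction energy of -31.0 kcal/mol between the minima at either end. The path was followed from one initial conformer. The potential approximates ωB97M-V in def2-TZVPD.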